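`O=c1o[cH:1][c:3](C(F)(F)F)[cH:5][cH:9]1.C[C:6]#[C:7]Br>>C[C:6]1=[C:7](Br)[C@@H:1]2OC(=O)[C@H:9]1[CH:5]=[C:3]2C(F)(F)F`

`O=c1o[cH:1][c:3](C(F)(F)F)[cH:5][cH:9]1.CO[C:7]#[C:6]C>>CO[C:7]1=[C:6](C)[C@@H:9]2C(=O)O[C@H:1]1[C:3](C(F)(F)F)=[CH:5]2`

Read from left to right, both reactions drawn here are of one class: each is a Diels-Alder reaction of a 2-pyrone with an alkyne.

Same in both: the pyrone `O=c1[cH:9][cH:5][c:3](C(F)(F)F)[cH:1]o1`, a six-membered ring with one ring oxygen and one carbonyl carbon. Going round from the ring oxygen: C1, C3, C5, C9, then the carbonyl carbon. The trifluoromethyl group stands on C3. Each partner is an alkyne with the triple bond between C6 and C7 and a methyl group on C6. Two bonds form in both reactions, C9-C6 and C1-C7, and no bond breaks as drawn. In the pyrone, C3-C1 and C9-C5 each drop to a single bond, and C5-C3 rises to a double bond. C6-C7 drops from a triple to a double bond.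

The one change is the group on C7: the bromo member has a bromine atom there, and the methoxy member has a methoxy group, attached through its oxygen. That group sits directly on a reacting atom, one that gains a bond to C1. The bromo member and the methoxy member each give a bridged bicyclic lactone, in which the ring oxygen and the carbonyl carbon form a two-atom bridge between C1 and C9.

The zero of both barriers is the separated molecules; both kinds of energy rest on the geometries computed at B3LYP-D3(BJ)/def2-SVP, and the harmonic frequencies are computed there too; no lower barrier is named where the two lie within 1.0 kcal/mol; the level B3LYP-D3(BJ)/def2-SVP and the gas phase hold for every barrier here; the free energies are for 298.15 K, each molecule taken as an ideal gas at 1 atm; at the saddle point the two molecules move as one: of two molecules' translation and rotation only one molecule's is left, and the free energy counts that loss where the electronic energy does not.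

In electronic energy one finds a barrier of 18.0 kcal/mol for the bromo member and of 16.3 kcal/mol for the methoxy member; the gap is 1.7 kcal/mol, and the lower barrier is the methoxy member's.

The bromo member comes to a barrier of 31.0 kcal/mol in free energy, the methoxy member to one of 30.9 kcal/mol; at 0.1 kcal/mol apart the two are too close to call.

The bromo member's barrier moves by +13.0 kcal/mol from electronic energy to free energy, the methoxy member's by +14.6 kcal/mol; the gap between the two, counted as the methoxy member's barrier less the bromo member's, changes from -1.7 kcal/mol to -0.1 kcal/mol, by 1.6 kcal/mol.

For the 533 pairs counted in this class, which 315 reactions make up, the same change of the kind of energy moves a barrier by 13.3 kcal/mol in the median and a pair's gap by 0.6 kcal/mol, sizes without sign; eight of ten gaps move by 1.9 kcal/mol or less; where the gap is called in electronic energy, in 344 pairs, the order holds in free energy in 265, turns in 4 and is too close to call in 75; this pair is one of those counted.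

Turning to a further pair of the class, take the gap in electronic energy as the estimate of the gap in free energy, usually to within 1.9 kcal/mol; against a gap's 0.6 kcal/mol, a barrier's own median move is 13.3 kcal/mol: twice as much or more; what is counted is how the change of the kind of energy carries through a pair, not the error of the harmonic treatment.

Here the gap moves by 1.6 kcal/mol and so lies within the 1.9 kcal/mol that eight of ten keep; and the order that is called in electronic energy cannot be called in free energy.

How often such an estimate holds was counted on some computed cases of the class; for further cases it may hold less often.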